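Hydroxymethyl member: `N#CC[N:3]=[N+:8]=[N-:9].C/[CH:2]=[CH:1]\CO>>C[C@@H:2]1[N:9]=[N:8][N:3](CC#N)[C@@H:1]1CO`. Cyano member: `N#CC[N:3]=[N+:8]=[N-:9].C/[CH:2]=[CH:1]\C#N>>C[C@H:2]1[N:9]=[N:8][N:3](CC#N)[C@H:1]1C#N`. As drawn, from left to right, either reaction is a 1,3-dipolar cycloaddition of an azide to an alkene.

The single change between the two structures is the group on C1: a hydroxymethyl group in the hydroxymethyl member, a cyano group in the cyano member. Note for later: that group sits directly on a reacting atom, as C1 takes up a new bond. In the hydroxymethyl member, C1 carries a carbon bearing a hydroxyl; in the cyano member, it carries the carbon of a carbon-nitrogen triple bond.

Everything else is shared. The azide is the same molecule in both: a cyanomethyl group on N3, then N8 in the middle of the nitrogen chain and N9 at its end. That cyano group is a spectator and is not the one that varies. The alkene has its double bond between C1 and C2, with a methyl group on C2, drawn cis to the group on C1.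

Two bonds form: N3-C1 and N9-C2. No bond breaks as drawn. C1-C2 drops to a single bond, and so does N3-N8. N8-N9 is drawn double on both sides.

Each product is a triazoline, a five-membered ring of N3, N8, N9, C2 and C1. It keeps the cyanomethyl group on N3, the methyl group on C2 and the varied group on C1.

Either member's barrier starts from the separated molecules; each structure is the one optimised in the gas phase, with the solvent model added by a single-point calculation; the kind of energy and the level stay the same throughout: electronic energy, at B3LYP-D3(BJ)/def2-SVP; gaps of 1.0 kcal/mol or less are left uncalled. In the gas phase the barrier is 10.0 kcal/mol for the hydroxymethyl member and 14.1 kcal/mol for the cyano member; the gap is 4.1 kcal/mol, and the lower barrier is the hydroxymethyl member's. In a conductor-like polarizable continuum model of toluene one finds a barrier of 10.7 kcal/mol for the hydroxymethyl member and of 15.4 kcal/mol for the cyano member; the gap is 4.7 kcal/mol, and the lower barrier is the hydroxymethyl member's. Between the gas phase and the conductor-like model of toluene the two barriers move by +0.7 kcal/mol (the hydroxymethyl member) and +1.3 kcal/mol (the cyano member); the cyano member's barrier less the hydroxymethyl member's makes a gap of +4.1 kcal/mol before the change and of +4.7 kcal/mol after, a move of 0.6 kcal/mol. Taking the counted pairs of the class together, 490 pairs of 505 reactions, a gap moves by 0.3 kcal/mol in the median where a barrier moves by 0.8 kcal/mol (sizes alone), and by 0.6 kcal/mol or less in eight pairs of ten; 278 of the pairs have a gap that is called in the gas phase: in the conductor-like model of toluene the order is kept in 253 of these, turned round in none and too close to call in 25; this pair is one of those counted. With a further pair of the class in view, the estimate of the gap in the conductor-like model of toluene is the gap in the gas phase, to within 0.6 kcal/mol in eight cases of ten; a barrier by itself moves by 0.8 kcal/mol in the median, at least twice as far as a gap (0.3 kcal/mol); how true the continuum model is lies outside these numbers. The gap of this pair moves by 0.6 kcal/mol, which lies within the 0.6 kcal/mol that covers eight cases of ten; and the order stands: the lower barrier is the hydroxymethyl member's in the gas phase and in the conductor-like model of toluene.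

How often such an estimate holds was counted on some computed cases of the class; for further cases it may hold less often.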